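Reading `C[C:5]1=[N+:7]([O-:1])CCC1.CO/[CH:8]=[CH:2]/C>>CO[C@@H:8]1[O:1][N:7]2CCC[C@:5]2(C)[C@H:2]1C`, the bonds to make are C5-C2 and O1-C8. Each one closes onto an end of the alkene: C2 carries the methyl group and C8 the methoxy group. On the other partner, C5 is a ring atom with a methyl group on it and N7 as its neighbour, and O1 hangs on N7, with the negative charge on O1 and the positive charge on N7. C5-N7 drops to a single bond on the way to the product, and C2-C8 drops to a single bond too. The new ring in the product holds O1, N7, C5, C2 and C8, and it shares an edge with the five-membered ring that was already there. In the product C5 has four neighbours other than hydrogen: the methyl group, a ring carbon, N7 and C2. The product as drawn has defined stereocentres at C8, C5 and C2.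

As drawn, from left to right, this step is a 1,3-dipolar cycloaddition of a nitrone to an alkene.

At the saddle point the reacting atoms form a ring of five atoms, in the exo arrangement. That saddle point and the minima on both sides were optimised at B3LYP-D3(BJ)/def2-SVP, and every other level here is a single point on those geometries.

When I plan a reaction, I have two plain questions for a computed result. How high is the barrier for this pair? And how far does that number differ from level to level, for this one saddle point, with the structures left untouched?

Unless something else is named, an energy here is an electronic energy at B3LYP-D3(BJ)/def2-SVP in the gas phase and a barrier is counted from the separated molecules. To reach the ring, the pair has to clear an 11.4 kcal/mol barrier at B3LYP-D3(BJ)/def2-SVP in the gas phase, in electronic energy, above the separated molecules. The balance for the whole step is a -27.3 kcal/mol reaction energy at B3LYP-D3(BJ)/def2-SVP in the gas phase, in electronic energy, between the separate, relaxed molecules of the two sides.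

I take the other levels one family at a time, so each change of name stays easy to read. The first single point keeps the density functional and swaps the basis set. Here the step costs a 17.9 kcal/mol barrier at B3LYP-D3(BJ)/def2-TZVP//B3LYP-D3(BJ)/def2-SVP in the gas phase, in electronic energy, above the separated molecules, and its balance is a -19.6 kcal/mol reaction energy at B3LYP-D3(BJ)/def2-TZVP//B3LYP-D3(BJ)/def2-SVP in the gas phase, in electronic energy, between the separate, relaxed molecules of the two sides. Going from B3LYP-D3(BJ)/def2-SVP to B3LYP-D3(BJ)/def2-TZVP//B3LYP-D3(BJ)/def2-SVP, in electronic energy in the gas phase, raises the barrier, counted from the separated molecules, by 6.5 kcal/mol.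

The next level brings in another functional and another basis set. It puts the step at a 13.4 kcal/mol barrier at M06-2X/6-31G(d)//B3LYP-D3(BJ)/def2-SVP in the gas phase, in electronic energy, above the separated molecules. The balance there is a -38.5 kcal/mol reaction energy at M06-2X/6-31G(d)//B3LYP-D3(BJ)/def2-SVP in the gas phase, in electronic energy, between the separate, relaxed molecules of the two sides. Going from B3LYP-D3(BJ)/def2-SVP to M06-2X/6-31G(d)//B3LYP-D3(BJ)/def2-SVP, in electronic energy in the gas phase, raises the barrier, counted from the separated molecules, by 2.0 kcal/mol.

The last two levels share a third functional and differ in basis set. The first of them gives a 17.3 kcal/mol barrier at ωB97X-D/6-311+G(d,p)//B3LYP-D3(BJ)/def2-SVP in the gas phase, in electronic energy, above the separated molecules, with a -30.0 kcal/mol reaction energy at ωB97X-D/6-311+G(d,p)//B3LYP-D3(BJ)/def2-SVP in the gas phase, in electronic energy, between the separate, relaxed molecules of the two sides. Going from B3LYP-D3(BJ)/def2-SVP to ωB97X-D/6-311+G(d,p)//B3LYP-D3(BJ)/def2-SVP, in electronic energy in the gas phase, raises the barrier, counted from the separated molecules, by 5.9 kcal/mol. The second gives a 19.9 kcal/mol barrier at ωB97X-D/def2-TZVP//B3LYP-D3(BJ)/def2-SVP in the gas phase, in electronic energy, above the separated molecules, with a -27.7 kcal/mol reaction energy at ωB97X-D/def2-TZVP//B3LYP-D3(BJ)/def2-SVP in the gas phase, in electronic energy, between the separate, relaxed molecules of the two sides. Going from B3LYP-D3(BJ)/def2-SVP to ωB97X-D/def2-TZVP//B3LYP-D3(BJ)/def2-SVP, in electronic energy in the gas phase, raises the barrier, counted from the separated molecules, by 8.5 kcal/mol. Endo and exo go by the alkene's methyl group here, and not by its ether group.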